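I look at the drawn structures before anything else. One molecule is `CC(=O)[C:3](C)=[N+:1]=[N-:9]`. C3 carries a methyl group and an acetyl group, and it is double-bonded to N1. N1 bears the formal plus charge, and N9 at the far end bears the formal minus charge. The chain of C3, N1 and N9 is the part that reacts. The other molecule is `c1coc([C:7]#[CH:4])n1`. C7 carries the oxazolyl ring, joined through the ring carbon that stands between oxygen and nitrogen. C4 carries a hydrogen. C7 and C4 share a triple bond.

Now the fork. Two ends of the chain must meet two ends of the triple bond, and I see two ways to pair them. The first pairing is `CC(=O)[C:3](C)=[N+:1]=[N-:9].c1coc([C:7]#[CH:4])n1>>CC(=O)[C@@:3]1(C)[N:1]=[N:9][CH:4]=[C:7]1c1ncco1`. C3-C7 forms and N9-C4 forms. The carbon bearing the oxazolyl ring ends up bonded to the carbon C3, and I call this the substituted carbon at carbon path. The second pairing is `CC(=O)[C:3](C)=[N+:1]=[N-:9].c1coc([C:7]#[CH:4])n1>>CC(=O)[C@@:3]1(C)[N:1]=[N:9][C:7](c2ncco2)=[CH:4]1`. C3-C4 forms and N9-C7 forms. Here the carbon bearing the oxazolyl ring ends up bonded to nitrogen, and I call this the substituted carbon at nitrogen path. In each product a ring of five atoms has closed: C3, N1, N9 and both alkyne carbons. C3 now holds the methyl group, the acetyl group and two ring bonds. On each path C3-N1 drops to a single bond and C4-C7 drops from a triple to a double bond. The two paths start from the same molecules and differ in which alkyne carbon goes to which end of the chain.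

What should the structures alone lead to? The forecaster reasoned that C3 would be the nucleophilic end of the dipole and N9 the electrophilic end. It thought that the oxazolyl ring would put the larger coefficient of the alkyne's empty orbital on C4. It reasoned that C7 would be the better match for N9. It argued that joining C3 to C7 would bring two substituted centres together. The forecaster expected that the substituted carbon at nitrogen path would have the lower barrier.

Unless the sentence names something else, read every energy as electronic energy at ωB97M-V/def2-TZVP on geometries from B3LYP-D3(BJ)/def2-SVP in the gas phase and every barrier as measured from the separated molecules. Now the two barriers: the blind forecast that the substituted carbon at nitrogen path would have the lower barrier does not hold: the barrier in electronic energy above the separated molecules at ωB97M-V/def2-TZVP//B3LYP-D3(BJ)/def2-SVP in the gas phase on the substituted carbon at nitrogen path, 14.4 kcal/mol, and that on the substituted carbon at carbon path, 14.4 kcal/mol, are about the same.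

Next I pin down the gap. The barrier in electronic energy above the separated molecules at ωB97M-V/def2-TZVP//B3LYP-D3(BJ)/def2-SVP in the gas phase of the substituted carbon at carbon path and that of the substituted carbon at nitrogen path lie 0.0 kcal/mol apart, which counts as about the same. The substituted carbon at carbon path and the substituted carbon at nitrogen path lie too close to name a winner.

I move to the transition states themselves. By bond order is meant the Wiberg bond order in the IAO basis, by charge the IAO charge, at B3LYP-D3(BJ)/def2-SVP. The transition state is early in both paths. In the calculation the reacting atoms of each transition state form a ring of five atoms. The arrangement is s-trans in each: the carbonyl group on C3 has its oxygen on the side of its bond to C3 away from the double bond C3-N1. The two paths are about the same in the mean share of their change in bond order that the two forming bonds have made, the charge on C3 and the charge on N9, all at the transition state.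

I turn to what differs. One measure is synchronicity. The synchronicity at the transition state of the substituted carbon at carbon path, 0.91, is larger than that at the transition state of the substituted carbon at nitrogen path, 0.80.

Then I check the two alkyne carbons at the saddle point. The calculation has C4 with a charge of -0.19 e at the transition state of the substituted carbon at nitrogen path and C7 with a charge of -0.08 e. The other pairing has C4 with a charge of -0.18 e at the transition state of the substituted carbon at carbon path and C7 with a charge of -0.08 e.

Now the products of the two pairings. The reaction energy in electronic energy between the separate, relaxed molecules of the two sides at ωB97M-V/def2-TZVP//B3LYP-D3(BJ)/def2-SVP in the gas phase on the substituted carbon at nitrogen path, -52.3 kcal/mol, is higher than that on the substituted carbon at carbon path, -54.3 kcal/mol.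

I take one last look at the barriers, this time with the method behind the geometries: the barrier in electronic energy above the separated molecules at B3LYP-D3(BJ)/def2-SVP in the gas phase on the substituted carbon at nitrogen path, 11.6 kcal/mol, and that on the substituted carbon at carbon path, 10.7 kcal/mol, are about the same.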